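`CCOC(=O)[C:6]1=[CH:9][C@@H:7](C)[C:5](=[O:3])[CH2:8]1`

Start with the groups around the carbonyl carbon C5, and keep the reaction as drawn in front of you: `CCOC(=O)[C:6]1=[CH:9][C@@H:7](C)[C:5](=[O:3])[CH2:8]1>>CCOC(=O)[C:6](/[CH:9]=[CH:7]\C)=[CH2:8].[C-:5]#[O+:3]`. As drawn, from left to right, this step is a cheletropic loss of carbon monoxide from a cyclic ketone to a diene.

What sits on C5? The carbonyl oxygen O3 and two ring neighbours, C7 and C8. And what sits on those neighbours? C7 bears a methyl group and one hydrogen, and it is a stereocentre; C8 is a methylene carbon. C8 is bonded to C6, which bears the ethyl ester group. C6 is joined by a double bond to C9, a carbon with one hydrogen, and C9 is bonded to C7. Count the atoms of the ketone's ring and you reach five, with one double bond among them.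

Which bonds must change? Two bonds break, C7-C5 and C8-C5, and both belong to the carbonyl carbon. C5 and O3 leave the ring as one molecule, carbon monoxide. What happens to C5-O3? You see a double bond in the ketone and a triple bond in carbon monoxide, which is drawn with a formal negative charge on C5 and a formal positive charge on O3.

And the carbons left behind? The ring is gone, and you now have an open chain. C7-C9 rises to a double bond, C6-C8 rises to a double bond, and C9-C6 drops to a single bond. C8 is now a terminal methylene carbon, and C7 is no longer a stereocentre: it bears its methyl group and hydrogen, with the methyl drawn cis to C6 across the new double bond. None of the bonds of the ester group changes.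

Gas phase, electronic energies, barriers from the reactant at its lowest located minimum; the geometries come from B3LYP-D3(BJ)/def2-SVP. From B3LYP-D3(BJ)/def2-SVP to B3LYP-D3(BJ)/def2-TZVP this step's barrier goes from 55.0 kcal/mol to 51.5 kcal/mol: by -3.5 kcal/mol. The class's own record, 378 steps computed alike: a median move of -3.5 kcal/mol, eight of ten from -4.0 kcal/mol to -2.7 kcal/mol: this step lies inside that span. Add the class's median to a barrier at B3LYP-D3(BJ)/def2-SVP: in eight of ten or more of these steps the sum lay within 0.8 kcal/mol of the barrier at B3LYP-D3(BJ)/def2-TZVP; on a next step of the class allow for as much. On this step itself 55.0 kcal/mol with the median added gives 51.5 kcal/mol, 0.0 kcal/mol from the 51.5 kcal/mol at B3LYP-D3(BJ)/def2-TZVP: within that allowance.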